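Which groups sit at the reacting atoms of `COC(=O)[C:9]#[N+:5][N-:3]C.C[C:1]#[CH:8]>>COC(=O)[c:9]1[n:5][n:3](C)[cH:8][c:1]1C`?

As drawn, from left to right, this step is a 1,3-dipolar cycloaddition of a nitrile imine to an alkyne.

The nitrile imine `C[N-:3][N+:5]#[C:9]C(=O)OC` carries a methyl ester group on its carbon, C9, and a methyl group on its terminal nitrogen, N3, which has the formal negative charge. Between them stands N5 with the formal positive charge, drawn with a triple bond to C9 and a single bond to N3.

What does the alkyne bring? The alkyne `[CH:8]#[C:1]C` is propyne: C1 bears a methyl group, and the terminal carbon C8 bears a hydrogen.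

Which bonds are new? Two bonds form: C9-C1 joins the ester-bearing carbon to the methyl-bearing alkyne carbon, and N3-C8 joins the methylated nitrogen to the terminal alkyne carbon.

What is new in the product? It has a neutral five-membered ring of C9, N5, N3, C8 and C1, in which the triple bonds C9-N5 and C1-C8 of the reactants are now ring bonds. N5 bears no substituent, and C8 keeps its hydrogen.

Geometries from B3LYP-D3(BJ)/def2-SVP; on them electronic energies in the gas phase, barriers from the separated molecules. At M06-2X/def2-TZVP this step's barrier is 11.7 kcal/mol, at ωB97M-V/def2-TZVP 9.7 kcal/mol: a move by -2.0 kcal/mol. Among the 112 steps of its class computed alike the median move is -1.5 kcal/mol; between -2.1 kcal/mol and -1.1 kcal/mol lie eight of ten: this step lies inside that span. For a next step of this class computed alike, add the class's median to its barrier at M06-2X/def2-TZVP and allow 0.6 kcal/mol either way for the barrier at ωB97M-V/def2-TZVP: the sum lay that near in eight of ten or more of the steps counted. If nothing is added, this step's barrier at M06-2X/def2-TZVP is 2.0 kcal/mol off the one at ωB97M-V/def2-TZVP; the class's median added gives a sum of 10.2 kcal/mol, 0.5 kcal/mol away: within the allowance. This step belongs to the 112 steps counted.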